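Which bonds are made and broken in the step `C/[CH:6]=[CH:7]\CC#N.CC(C)[C:1](=[O:10])[O:9][OH:2]>>C[C@H:6]1[C@@H:7](CC#N)[O:2]1.CC(C)[C:1]([OH:10])=[O:9]`, and what is each molecule on its two sides?

The step drawn here, read from left to right, is an epoxidation of an alkene by a peracid (the Prilezhaev reaction).

Three bonds form, namely C6-O2, C7-O2 and H2-O10, and two break, namely O2-H2 and O2-O9. On the left stand two molecules. The alkene is a nitrile with its double bond between C6 and C7: C6 carries a methyl group and one hydrogen, C7 carries a cyanomethyl group and one hydrogen, and the two groups are cis across the double bond. The peracid has an isopropyl group on C1; C1 is doubly bonded to O10 and singly bonded to O9, O9 is joined to O2, and O2 carries H2. On the right stand an epoxide and isobutyric acid. O2 passes from O9 to the two alkene carbons, and C6-C7 drops to a single bond inside the epoxide ring, which consists of C6, C7 and O2. C6 and C7 are stereocentres there, drawn with the methyl and cyanomethyl groups cis on the ring. H2 passes from O2 to O10. In the acid, C1-O10 drops to a single bond and O9-C1 rises to a double bond.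

The comparison is of electronic energies in the gas phase; by reaction energy is meant the difference between the separate, relaxed molecules of the two sides; the geometries come from B3LYP-D3(BJ)/def2-SVP and stay the same at both levels. This step's reaction energy is -55.0 kcal/mol at M06-2X/def2-TZVP and -51.7 kcal/mol at ωB97M-V/def2-TZVP: a shift of +3.3 kcal/mol. For this class (503 counted steps), the median shift is +3.1 kcal/mol and eight of ten fall between +2.5 kcal/mol and +3.8 kcal/mol; this step is among those counted and lies inside that span. As to a further step of the class, the class's rule gives its reaction energy at ωB97M-V/def2-TZVP as the one at M06-2X/def2-TZVP plus 3.1 kcal/mol, usually to within 0.7 kcal/mol, as far as that span reaches from the median; the margin tells how well the one level can stand in for the other in this class, not how accurate either is. This step by the rule: -55.0 kcal/mol plus 3.1 kcal/mol comes to -51.9 kcal/mol; at ωB97M-V/def2-TZVP the calculation gives -51.7 kcal/mol, a gap of 0.2 kcal/mol, inside the margin.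

How often such an estimate holds was counted on some computed cases of the class; for further cases it may hold less often.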